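A: Start with the drawing, `c1coc([C:1]2([N+:7](=[O:5])[O-:2])CCC[CH2:4]2)c1>>[O:5]=[N:7][OH:2].c1coc([C:1]2=[CH:4]CCC2)c1`. C1 carries two groups, the nitro group through N7 and a furan ring.

B: And what stands next to C1?

A: C4, a ring carbon that bears H4. The carbocycle is a five-membered ring.

B: Which bonds have to change to reach the products?

A: H4-C4 breaks and C1-N7 breaks. H4-O2 forms, and O2 is one of the two oxygens on N7. C4-C1 rises to a double bond in the drawn product, and the furan ring stays on C1.

B: How do you name the step?

A: The step drawn here, read from left to right, is a five-centre loss of nitrous acid from a nitroalkane.

B: Then the open questions are these. How high is the barrier? From where is it counted? How far does the number move with the level, and how far with the medium?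

A: Take the height in one convention. Here the level is ωB97M-V/def2-TZVP//B3LYP-D3(BJ)/def2-SVP in the gas phase, energies are told in electronic energy and a barrier is measured from the reactant at its lowest located minimum, save where something else is named. For this step the calculation finds a barrier of 38.6 kcal/mol at ωB97M-V/def2-TZVP//B3LYP-D3(BJ)/def2-SVP in the gas phase, in electronic energy, above the reactant at its lowest located minimum.

B: Is there a second starting point?

A: Yes, the path has a minimum of its own at the reactant end. Counted from there, the step has a barrier of 38.6 kcal/mol at ωB97M-V/def2-TZVP//B3LYP-D3(BJ)/def2-SVP in the gas phase, in electronic energy, above the minimum at the reactant end of the path.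

B: Now hold the geometries still and change the level. What comes out?

A: Keeping the structures of the saddle point and of the minima on both sides as B3LYP-D3(BJ)/def2-SVP gave them, the barrier in electronic energy above the reactant at its lowest located minimum in the gas phase is 33.4 kcal/mol at B3LYP-D3(BJ)/def2-SVP, 30.4 kcal/mol at B3LYP-D3(BJ)/def2-TZVP, 39.5 kcal/mol at M06-2X/6-311+G(d,p) and 38.6 kcal/mol at ωB97M-V/def2-TZVP.

B: And each shift against the level of the geometries?

A: Going from B3LYP-D3(BJ)/def2-SVP to B3LYP-D3(BJ)/def2-TZVP//B3LYP-D3(BJ)/def2-SVP, in electronic energy in the gas phase, lowers the barrier, counted from the reactant at its lowest located minimum, by 3.0 kcal/mol. For the other functional family, going from B3LYP-D3(BJ)/def2-SVP to M06-2X/6-311+G(d,p)//B3LYP-D3(BJ)/def2-SVP, in electronic energy in the gas phase, raises the barrier, counted from the reactant at its lowest located minimum, by 6.1 kcal/mol.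

B: Next, the continuum models. What do they do to the barrier?

A: Two models of one solvent come in. At B3LYP-D3(BJ)/def2-SVP, in electronic energy, a conductor-like polarizable continuum model of acetonitrile in place of the gas phase lowers the barrier, counted from the reactant at its lowest located minimum, by 1.9 kcal/mol. At B3LYP-D3(BJ)/def2-SVP, in electronic energy, the SMD (solvation model based on density) continuum model of acetonitrile in place of the gas phase lowers the barrier, counted from the reactant at its lowest located minimum, by 1.6 kcal/mol.

B: And the other solvent?

A: It also comes with both models. At B3LYP-D3(BJ)/def2-SVP, in electronic energy, a conductor-like polarizable continuum model of toluene in place of the gas phase moves the barrier, counted from the reactant at its lowest located minimum, by 0.9 kcal/mol: the two values count as about the same. At B3LYP-D3(BJ)/def2-SVP, in electronic energy, the SMD (solvation model based on density) continuum model of toluene in place of the gas phase moves the barrier, counted from the reactant at its lowest located minimum, by 0.9 kcal/mol: the two values count as about the same.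

B: Where does the step lead, once the products stand at the far end of the path?

A: The step has a reaction energy of 9.9 kcal/mol at B3LYP-D3(BJ)/def2-SVP in the gas phase, in electronic energy, between the minima at the two ends of the path. It has a reaction energy of 8.2 kcal/mol at ωB97M-V/def2-TZVP//B3LYP-D3(BJ)/def2-SVP in the gas phase, in electronic energy, between the minima at the two ends of the path.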